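`C/[N:1]=[CH:5]/[CH:2]=[N+:4]=[N-:7]`

A methyl group sits on N1, the imine nitrogen, and N7, at the other end of the chain, carries no group at all. The step as drawn is `C/[N:1]=[CH:5]/[CH:2]=[N+:4]=[N-:7]>>C[n:1]1[cH:5][cH:2][n:4][n:7]1`. The step drawn here, read from left to right, is a ring closure of an alpha-diazoimine to a 1,2,3-triazole. The reactant is an open chain of five atoms from N1 to N7. C5 and C2 each carry one hydrogen and are joined by a single bond. N1 is double-bonded to C5, and C2 is double-bonded to N4 of the diazo group, where N4 has the formal positive charge and N7 the formal negative one. One bond forms, N1-N7, between the imine nitrogen and the end of the diazo group. N1-C5 and C2-N4 drop to single bonds and C5-C2 rises to a double bond. The product is an uncharged five-membered ring in which N1 bears the methyl group and is bonded to both C5 and N7. Counted from the reactant at its lowest located minimum: electronic energies, gas phase, geometries from B3LYP-D3(BJ)/def2-SVP throughout. This step's barrier reads 12.2 kcal/mol at M06-2X/def2-TZVP and 9.7 kcal/mol at ωB97M-V/def2-TZVP, a move by -2.5 kcal/mol. Of its class 80 steps are computed alike: for them that move has a median of -2.4 kcal/mol, and eight of ten lie between -3.0 kcal/mol and -1.9 kcal/mol: this step lies inside that span. What carries over to a next step computed alike is the barrier at M06-2X/def2-TZVP plus the class's median, with an allowance of 0.6 kcal/mol, as an estimate of the barrier at ωB97M-V/def2-TZVP: it held in eight of ten or more of these steps. Left as it stands, this step's 12.2 kcal/mol at M06-2X/def2-TZVP lies 2.5 kcal/mol from its barrier at ωB97M-V/def2-TZVP; with the median added the sum reads 9.8 kcal/mol and misses by 0.1 kcal/mol: within the allowance. The 80 steps counted include this step.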